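`C/[N:7]=[C:8](\C)[O:1][C:9](=O)c1ccc([N+](=O)[O-])cc1`

What sits on the reacting atoms, as drawn: N7 carries a methyl group and is double-bonded to C8, C8 also carries a methyl group and O1, and O1 links on to C9, the carbonyl carbon of a para-nitrobenzoyl group. The whole reaction reads `C/[N:7]=[C:8](\C)[O:1][C:9](=O)c1ccc([N+](=O)[O-])cc1>>C[N:7]([C:8](C)=[O:1])[C:9](=O)c1ccc([N+](=O)[O-])cc1`. As drawn, from left to right, this step is a Mumm rearrangement.

The reactant is an open chain with one ring, a six-membered benzene ring, and that ring carries C9 and the nitro group at opposite positions. Along the chain the reacting atoms run in the sequence N7, C8, O1, C9, so N7 and C9 are separated by C8 and O1. C9 has its own carbonyl oxygen, unlabelled, and that oxygen stays on C9 on both sides of the arrow. Reactant and product are isomers: the atoms are the same, and the connections differ at four atoms. One bond forms and one breaks. N7-C9 forms, and O1-C9 breaks. The para-nitrobenzoyl group therefore passes from O1 to N7. C8-O1 rises to a double bond, and C8-N7 drops to a single bond. The two methyl groups, the benzene ring and the nitro group stay as they are, and the formal charges of the nitro group are the sole formal charges on either side. What is new in the product, `C[C:8](=[O:1])[N:7](C)[C:9](=O)c1ccc([N+](=O)[O-])cc1`, is a nitrogen with three single bonds, to its methyl group, to C8 and to C9, and C8 now bears O1 as a carbonyl oxygen, with its methyl group beside it.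

On geometries from B3LYP-D3(BJ)/def2-SVP throughout: electronic energies in the gas phase, with barriers from the reactant at its lowest located minimum. Between B3LYP-D3(BJ)/def2-SVP and ωB97M-V/def2-TZVP this step's barrier moves by +0.7 kcal/mol: from 20.3 kcal/mol to 21.0 kcal/mol. Of its class 39 steps are computed alike: for them that move has a median of +1.9 kcal/mol, and eight of ten lie between +0.8 kcal/mol and +2.7 kcal/mol: this step lies under the lower end of that span. Add the class's median to a barrier at B3LYP-D3(BJ)/def2-SVP: in eight of ten or more of these steps the sum lay within 1.1 kcal/mol of the barrier at ωB97M-V/def2-TZVP; on a next step of the class allow for as much. Tried on this step: 22.2 kcal/mol expected, 21.0 kcal/mol found at ωB97M-V/def2-TZVP: off by 1.2 kcal/mol, outside the allowance.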